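For the step `Fc1ccc(/[CH:2]=[CH:5]/[CH2:4][N:6]=[N+:1]=[N-:3])cc1>>Fc1ccc([C@H:2]([N:3]=[N+:1]=[N-:6])[CH:5]=[CH2:4])cc1`, which bonds are new on the product side, which are gone, and between which labelled atoms?

The para-fluorophenyl group sits on the alkene carbon C2, and the azide group sits on the methylene carbon C4, next to the other alkene carbon, C5. The step drawn here, read from left to right, is a [3,3]-sigmatropic shift of an allylic azide (Winstein rearrangement).

The reactant is a primary allylic azide, with its alkene drawn trans. The product is a secondary allylic azide, with the azide group and the para-fluorophenyl group both on C2 and a terminal vinyl group made up of C5 and C4.

One new bond stands on the product side, N3-C2, and one is gone, N6-C4. In the same step, C5-C2 drops to a single bond and C4-C5 rises to a double bond. The nitrogen atoms of the azide group exchange their roles: N3, the terminal atom with the negative formal charge in the reactant, is the atom bound to carbon in the product, and N6, bound to carbon in the reactant, is the terminal atom with the negative formal charge in the product. C4, a saturated carbon in the reactant, is the methylene end of the alkene in the product. C2, an alkene carbon in the reactant, is a stereocentre in the product, drawn as one enantiomer.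

In this class one molecule becomes another; the two reaction energies told here are taken between the reactant and the product, each at its lowest located minimum, as the product side's energy less the reactant side's; the geometries, the harmonic frequencies and the energies all come from one level, B3LYP-D3(BJ)/def2-SVP in the gas phase. For this step the calculation gives a reaction energy of 4.5 kcal/mol in electronic energy and of 4.0 kcal/mol with zero-point energy: its correction is -0.5 kcal/mol. The correction is a change in zero-point energy, the energy that every vibration keeps even at absolute zero: no molecule is gained or lost here, so the correction reflects stiffer or softer vibrations, not more or fewer of them. Whatever the class, over 14,077 computed steps in which one molecule becomes another, the largest with 26 non-hydrogen atoms, 0.0 kcal/mol is the median correction, and from -0.9 kcal/mol to +1.8 kcal/mol lie four in five; where no class is known, nothing is added to the electronic reaction energy; keep a margin of 1.8 kcal/mol. Within the class, over 108 counted steps, the correction has its median at -0.5 kcal/mol; -0.9 kcal/mol to -0.3 kcal/mol holds four of five; this step lies inside that range. Knowing the class sharpens the estimate: take 0.5 kcal/mol off the electronic reaction energy of a further step to reach the one with zero-point energy, margin 0.4 kcal/mol, that range's farthest reach from its median; neither margin says how accurate a reaction energy is at this level: each measures the spread of the correction. Here the rule by the count of molecules leaves 4.5 kcal/mol as it stands, and the calculation gives 4.0 kcal/mol: a gap of 0.5 kcal/mol, inside that rule's margin of 1.8 kcal/mol. With the class's median, 4.5 kcal/mol less 0.5 kcal/mol, the estimate for this step, 4.0 kcal/mol, meets the computed value to the tenth; of the two the class's rule lands nearer.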